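I begin with what the forecaster had. It could see the structures, the bonds that change, the level and the medium. It could see no number of the calculation. I take the same place and read the drawing.

The step on the page is `C/[CH:2]=[CH:6]/C(F)(F)F.C[C:4](=[O:8])[O:10][OH:1]>>C[C@@H:2]1[C@@H:6](C(F)(F)F)[O:1]1.C[C:4]([OH:8])=[O:10]`.

The step drawn here, read from left to right, is an epoxidation of an alkene by a peracid (the Prilezhaev reaction).

Partner A is `C/[CH:2]=[CH:6]/C(F)(F)F`, which bears C2 and C6, and partner B is `C[C:4](=[O:8])[O:10][OH:1]`, which bears O1, C4, O8, H1 and O10.

I go through the atoms one by one. C2 carries the methyl group. C6 carries the trifluoromethyl group. C2 and C6 share the double bond. O1 is bonded to O10 and to H1. C4 is double-bonded to O8 and single-bonded to O10.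

Now I list what has to change. C2-O1, C6-O1 and H1-O8 form. O1-H1 and O1-O10 break. One product holds a three-membered ring. C2-C6 drops to a single bond. O10-C4 rises to a double bond and C4-O8 drops to a single bond. That is all the drawing gives me.

Next comes the forecaster's reasoning, starting with the barrier. The forecaster reasoned that the trifluoromethyl group would make the pi system a poor nucleophile. It concluded that the alkene would be deactivated toward an electrophilic oxygen. It expected a barrier above that of a plain alkyl-substituted olefin. It argued that two molecules joining in one organized transition state would also pay an entropic penalty in free energy.

Then it turned to the hydrogen. The forecaster expected the transfer of H1 to lag inside the one event. It pictured O1-H1 as slightly stretched at the transition state. It pictured H1-O8 as a contact that would still be long.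

Last came the overall look. The forecaster reasoned that an electron-poor alkene would need more bond formation to reach the saddle point. It reasoned that the hydrogen transfer would still be incomplete there. It concluded that the transition state would be central.

Now I open the calculation, and I fix the terms before any height. The level is ωB97X-D/def2-TZVP//B3LYP-D3(BJ)/def2-SVP in the gas phase and the energies are given in free energy (harmonic, 1 atm), unless something else is named; a barrier is counted from the separated molecules.

What kind of path do I have? The path has a single stage. The saddle point carries a single imaginary frequency of 464i cm-1.

How high is it? The calculation gives a barrier of 37.9 kcal/mol in free energy (harmonic, 1 atm) above the separated molecules at ωB97X-D/def2-TZVP//B3LYP-D3(BJ)/def2-SVP in the gas phase. The blind forecast of 30.0 kcal/mol for the barrier in free energy (harmonic, 1 atm) above the separated molecules at ωB97X-D/def2-TZVP//B3LYP-D3(BJ)/def2-SVP in the gas phase came out 7.9 kcal/mol too low.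

The balance of the step is a -48.2 kcal/mol reaction energy in free energy (harmonic, 1 atm) between the separate, relaxed molecules of the two sides at ωB97X-D/def2-TZVP//B3LYP-D3(BJ)/def2-SVP in the gas phase.

I take the hydrogen next, one bond at a time. The starting structure has O1-H1 measuring 0.99 Å at the reactant end of the path. The optimised saddle point has O1-H1 measuring 1.03 Å at the transition state. The forecast of 1.02 Å for O1-H1 came out 0.01 Å too short, which counts as a hit.

Now its new partner. The finished acid has H1-O8 measuring 0.99 Å at the product end of the path. In the computed saddle point I find H1-O8 measuring 1.53 Å at the transition state. The forecast of 1.70 Å for H1-O8 came out 0.17 Å too long.

I move to the heavy atoms. The peroxide link begins with O1-O10 measuring 1.43 Å at the reactant end of the path. The saddle point stretches it to O1-O10 measuring 1.86 Å at the transition state.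

The two bonds of the ring are my next question. C2-O1 at the transition state, 2.04 Å, is longer than C6-O1, 2.00 Å. The finished ring has C2-O1 measuring 1.44 Å at the product end of the path and C6-O1 measuring 1.42 Å.

Has charge moved between the molecules? I settle the terms here. Bond orders are Wiberg bond orders in the IAO basis and charges are IAO charges, at B3LYP-D3(BJ)/def2-SVP. At the saddle point, partner A has given up 0.31 e of charge at the transition state, and partner B has taken up 0.31 e of charge at the transition state. O10 is one atom to follow: it carries -0.15 e on O10 at the reactant end of the path, and then -0.34 e on O10 at the transition state.

What moves in the mode that crosses the saddle? I check two bonds. O1-O10 makes up 32% of the stretching of the several forming and breaking bonds in the imaginary mode. O1-H1 makes up 2% of the stretching of the several forming and breaking bonds in the imaginary mode.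

Now the central question: how far has each bond come? For the ring, C2-O1 has made 35% of its change in bond order at the transition state, and C6-O1 has made 38% of its change in bond order. Along the path C6-O1 and C2-O1 change together. For the peroxide link, O1-O10 has made 49% of its change in bond order at the transition state. The hydrogen has two bonds to report: H1-O8 has made 20% of its change in bond order, and O1-H1 has made 17% of its change in bond order. Along the path O1-H1 lags behind O1-O10.

I take the step as a whole: on average the several forming and breaking bonds stand at 32% of their change in bond order at the transition state. The bonds share a synchronicity of 0.79 at the transition state.

That leaves one item, the position of the saddle point on the path: the blind forecast that the transition state would be central does not hold: the transition state is early.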